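The starting molecule is a guanidine-like chain: a central carbon bears an imino group, a nitrogen with two amino groups, and a methylated nitrogen that also holds an amino-substituted vinyl group. It splits into a methyl carbodiimide and a vinyl triamine.

`[H]/N=[C:5](\[N:8](N)N)[N:1](C)[C:4](=C)N>>C[N:1]=[C:5]=N.C=[C:4](N)[N:8](N)N`

N8-C4 forms, while N1-C4 breaks and N8-C5 breaks; the reacting atoms make a ring of four at the transition state. In the calculation, at the product end of the path the product molecules lie side by side in one complex.

Atom by atom, the IAO charge, at B3LYP-D3(BJ)/def2-SVP, in e at the reactant end of the path, then at the transition state, then at the product end: C4 0.21, 0.28, 0.22; N1 -0.19, -0.36, -0.29; C5 0.30, 0.29, 0.32; N8 -0.05, 0.12, -0.03.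

N8 is the nitrogen that carries the two amino groups, bonded to the imino carbon in the reactant and to the vinyl carbon in the product. The computed charges show that N8 is more positive at the transition state than at either end of the path: by 0.17 e than at the reactant end, by 0.15 e than at the product end.

N1 is the methylated nitrogen, which ends as one terminus of the carbodiimide. In the same charges, on the way to the transition state N1 has become more negative by 0.17 e: the largest such shift among the labelled atoms.

Taken together, the labelled atoms bear more charge, whatever its sign, at the transition state than at either end of the path.

Once more in the order reactant end of the path, transition state, product end, the bonds that change have these Wiberg orders (IAO basis, at B3LYP-D3(BJ)/def2-SVP): N8-C4 0.00, 0.60, 1.08; N1-C4 1.09, 0.34, 0.00; N8-C5 1.07, 0.80, 0.00; N1-C5 1.04, 1.43, 1.97.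

N1-C4 joins the methylated nitrogen to the vinyl carbon, and N8-C5 joins the diamino nitrogen to the imino carbon. By these orders, of the bonds that form or break, N1-C4, which breaks, has come furthest at the transition state, 69% of its change in bond order, and N8-C5, which breaks, least, 25%.

Reactant end of the path, transition state, product end: in that order, the sum of the Wiberg orders of the changing bonds that end at one atom: N8 (N8-C4 and N8-C5): 1.07, 1.40, 1.08, the transition state's the highest of the three; N1 (N1-C4 and N1-C5): 2.13, 1.77, 1.97, the transition state's the lowest of the three.

Highest at the transition state, by 0.10 or more against both ends, in 97, neither highest nor lowest by that much in 2, lowest in 1: that is how the sum of the orders of an atom's changing bonds stands in every 100 labelled nitrogen and oxygen atoms, in the steps computed for this set as this one was, that have two or more such bonds and are more positive at the transition state than at either end of the path; N8 is among the 97 with the highest sum at the transition state.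

For the passage of the vinyl carbon C4 across the four-membered ring the calculation gives a 64.2 kcal/mol barrier in electronic energy above the minimum at the reactant end of the path at ωB97M-V/def2-TZVP//B3LYP-D3(BJ)/def2-SVP in the gas phase.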